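`Fc1ccccc1[C:8]#[N+:2][S-:9].OC[C:3]#[CH:4]`

You have two bonds to make here, C8-C4 and S9-C3, and you can find their atoms in `Fc1ccccc1[C:8]#[N+:2][S-:9].OC[C:3]#[CH:4]>>OC[c:3]1[s:9][n:2][c:8](-c2ccccc2F)[cH:4]1`. The step drawn here, read from left to right, is a 1,3-dipolar cycloaddition of a nitrile sulfide to an alkyne. What are the two molecules on the left? One is the nitrile sulfide `Fc1ccccc1[C:8]#[N+:2][S-:9]`: an ortho-fluorophenyl group sits on C8, C8 is triply bonded to N2, N2 carries a formal plus charge, and S9, at the other end, carries a formal minus charge. The other is `[CH:4]#[C:3]CO`, a terminal alkyne: C3 bears a hydroxymethyl group, and C4 bears a hydrogen. Which end of the alkyne goes where? As drawn, C4, the carbon with the hydrogen, takes the bond to C8, and C3, the carbon with the hydroxymethyl group, takes the bond to S9. And what has to be broken? You will find no pair of bonded atoms coming apart: C8-N2 and C4-C3 are triple on the left and no longer triple on the right. What stands on the right, then? One molecule, `OC[c:3]1[cH:4][c:8](-c2ccccc2F)[n:2][s:9]1`, with a five-membered ring. Its ring atoms are S9, N2, C8, C4 and C3, and the formal charges of the left side are gone. The class is one in which two molecules become one; energies, geometries and harmonic frequencies alike come from B3LYP-D3(BJ)/def2-SVP, gas phase; each reaction energy is the difference between the separate, relaxed molecules of the two sides: what the product side has, less what the reactant side has; each species counts as an ideal gas at 1 atm, 298.15 K. The electronic reaction energy of this step, -83.1 kcal/mol, becomes -65.6 kcal/mol in free energy: the correction amounts to +17.5 kcal/mol. By itself the entropy term is +14.4 kcal/mol: of two molecules' translation and rotation only one molecule's is left in the product; zero-point energy and thermal enthalpy make up the other +3.1 kcal/mol of the correction. Taking every class together, over 22,021 computed steps in which two molecules become one, none larger than 28 non-hydrogen atoms, around a median of +18.1 kcal/mol, four in five of the corrections lie from +16.1 kcal/mol to +19.7 kcal/mol; a step of an unknown class can go by this: add 18.1 kcal/mol to its electronic reaction energy, give or take 2.0 kcal/mol. That margin comes from the classes counted, most of them cycloadditions, and does not hold for every class: many steps that join two molecules add only about 15 kcal/mol. Narrowed to this class (396 counted steps) the median correction is +17.4 kcal/mol and four in five fall between +15.9 kcal/mol and +19.4 kcal/mol; this step lies inside that range. With the class known, add 17.4 kcal/mol to a further step's electronic reaction energy to get the one in free energy, with a margin of 2.0 kcal/mol (how far that range reaches from its median); both margins are on the correction between the two kinds of energy, neither on the level's own error. For this step the count of molecules alone leads to -65.0 kcal/mol, the calculation to -65.6 kcal/mol: a gap of 0.6 kcal/mol, inside the count's margin of 2.0 kcal/mol. With the class known, -83.1 kcal/mol plus 17.4 kcal/mol comes to -65.7 kcal/mol, which leaves 0.1 kcal/mol to the computed -65.6 kcal/mol, inside the class's margin of 2.0 kcal/mol; on this step the class's rule is the closer of the two.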